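`C[C:5](C)=[N+:7]=[N-:2].Fc1ccccc1C[C:4]#[CH:9]`

Student: One saddle point, and I keep meeting several numbers for its barrier: which of them is "the barrier"?

Tutor: Start with the bonds, and then we can ask what is being counted. C5-C4 has to form, and N2-C9 has to form. In the same step C5-N7 drops to a single bond, and C4-C9 goes from a triple bond on the left to a double bond on the right. Here is the reaction as drawn: `C[C:5](C)=[N+:7]=[N-:2].Fc1ccccc1C[C:4]#[CH:9]>>C[C:5]1(C)[N:7]=[N:2][CH:9]=[C:4]1Cc1ccccc1F`. C5 carries two methyl groups and keeps them. C4 carries a methylene group joined to a fluorinated benzene ring, and C9 carries its hydrogen. Walk around the product and you pass C5, N7, N2, C9 and C4, a ring of five atoms.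

The step drawn here, read from left to right, is a 1,3-dipolar cycloaddition of a diazo compound to an alkyne.

Now your question becomes two questions. How high does the saddle point stand above the complex of the two partners, and does that height stay put when the kind of energy changes? And what happens to it when the level changes?

Throughout, energies are given in electronic energy at ωB97M-V/def2-TZVP//B3LYP-D3(BJ)/def2-SVP in the gas phase and a barrier is counted from the complex of the two partners, unless something else is named. Our reference value for this step is a barrier that comes to 19.0 kcal/mol above the complex of the two partners, in electronic energy at ωB97M-V/def2-TZVP//B3LYP-D3(BJ)/def2-SVP in the gas phase.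

Now walk through the kinds of energy, one at a time. The next entry is a barrier that comes to 19.5 kcal/mol above the complex of the two partners, in electronic energy with zero-point energy at ωB97M-V/def2-TZVP//B3LYP-D3(BJ)/def2-SVP in the gas phase. Compared on the geometry's own level, the barrier, counted from the complex of the two partners, moves by 0.5 kcal/mol when electronic energy with zero-point energy takes the place of electronic energy at B3LYP-D3(BJ)/def2-SVP in the gas phase: the two values count as about the same. After that comes a barrier that comes to 18.3 kcal/mol above the complex of the two partners, in enthalpy at ωB97M-V/def2-TZVP//B3LYP-D3(BJ)/def2-SVP in the gas phase. On the geometry's own level, the barrier, counted from the complex of the two partners, moves by 0.7 kcal/mol when enthalpy takes the place of electronic energy at B3LYP-D3(BJ)/def2-SVP in the gas phase: the two values count as about the same.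

The free energy of activation is the Gibbs free energy of the saddle point minus that of the starting minimum, the quantity that enters a rate expression.

For this step the calculation reaches a barrier that comes to 22.2 kcal/mol above the complex of the two partners, in free energy (harmonic, 1 atm) at ωB97M-V/def2-TZVP//B3LYP-D3(BJ)/def2-SVP in the gas phase. On the geometry's own level, the barrier, counted from the complex of the two partners, rises by 3.2 kcal/mol when free energy (harmonic, 1 atm) takes the place of electronic energy at B3LYP-D3(BJ)/def2-SVP in the gas phase. Treating the low modes differently gives a barrier that comes to 21.2 kcal/mol above the complex of the two partners, in free energy (low modes after Grimme, 1 atm) at ωB97M-V/def2-TZVP//B3LYP-D3(BJ)/def2-SVP in the gas phase. The matching entry on the geometry's own level is this: the barrier, counted from the complex of the two partners, rises by 2.2 kcal/mol when free energy (low modes after Grimme, 1 atm) takes the place of electronic energy at B3LYP-D3(BJ)/def2-SVP in the gas phase. The standard state is the remaining setting, and the harmonic treatment there gives a barrier that comes to 22.2 kcal/mol above the complex of the two partners, in free energy (harmonic, 1 M) at ωB97M-V/def2-TZVP//B3LYP-D3(BJ)/def2-SVP in the gas phase. Its partner with the low modes after Grimme is a barrier that comes to 21.2 kcal/mol above the complex of the two partners, in free energy (low modes after Grimme, 1 M) at ωB97M-V/def2-TZVP//B3LYP-D3(BJ)/def2-SVP in the gas phase.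

Now keep the geometries and change the level instead. Side by side, the barrier in electronic energy above the complex of the two partners in the gas phase, always with the saddle point and the minima on both sides as optimised at B3LYP-D3(BJ)/def2-SVP, comes to 17.0 kcal/mol at B3LYP-D3(BJ)/def2-SVP, 17.9 kcal/mol at B3LYP/6-31G(d), 16.9 kcal/mol at PBE0-D3(BJ)/def2-TZVP, 19.9 kcal/mol at ωB97X-D/6-311+G(d,p) and 19.0 kcal/mol at ωB97M-V/def2-TZVP. Take the changes singly, each against the level of the geometry. In one case, going from B3LYP-D3(BJ)/def2-SVP to B3LYP/6-31G(d)//B3LYP-D3(BJ)/def2-SVP, in electronic energy in the gas phase, moves the barrier, counted from the complex of the two partners, by 0.9 kcal/mol: the two values count as about the same. In another, going from B3LYP-D3(BJ)/def2-SVP to PBE0-D3(BJ)/def2-TZVP//B3LYP-D3(BJ)/def2-SVP, in electronic energy in the gas phase, moves the barrier, counted from the complex of the two partners, by 0.1 kcal/mol: the two values count as about the same. In a third, going from B3LYP-D3(BJ)/def2-SVP to ωB97X-D/6-311+G(d,p)//B3LYP-D3(BJ)/def2-SVP, in electronic energy in the gas phase, raises the barrier, counted from the complex of the two partners, by 2.9 kcal/mol.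

Where does the step lead? It leads to the five-membered ring drawn on the right.

The step shows a -50.3 kcal/mol reaction energy between the minima at the two ends of the path, in electronic energy at B3LYP-D3(BJ)/def2-SVP in the gas phase.

The path has a -54.7 kcal/mol reaction energy between the minima at the two ends of the path, in electronic energy at ωB97M-V/def2-TZVP//B3LYP-D3(BJ)/def2-SVP in the gas phase.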